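At the reactant end of the path every bond is still as drawn on the left of `FC(F)(F)[C:1]#[N+:3][S-:5].CC[C:2](C1CC1)=[O:9]>>CC[C@:2]1(C2CC2)[S:5][N:3]=[C:1](C(F)(F)F)[O:9]1`.

As drawn, from left to right, this step is a 1,3-dipolar cycloaddition of a nitrile sulfide to a carbonyl group.

The left partner is built on a chain of three atoms, C1, N3 and S5. C1 carries the trifluoromethyl group and is drawn with a triple bond to N3. N3 bears a formal positive charge and S5 a formal negative charge. The right partner is a ketone: C2 is doubly bonded to O9 and carries an ethyl group and a cyclopropyl ring.

Two bonds form: C1-O9 and S5-C2. Each end of the chain thus takes one atom of the carbonyl group, C1 taking O9 and S5 taking C2. The molecule drawn on the right holds a five-membered ring. Going round it, one meets C2, S5, N3, C1 and O9. In the drawing, C1-N3 is triple on the left and double on the right, and O9-C2 is double on the left and single on the right. The ethyl group and the cyclopropyl ring stay on C2, the trifluoromethyl group stays on C1, and the right side carries no formal charge on any atom.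

Following this step along its path takes two conventions. Energies are given in electronic energy at B3LYP-D3(BJ)/def2-SVP in the gas phase, unless something else is named, and a barrier is counted from the complex of the two partners. In the same way, bond orders are Wiberg bond orders in the IAO basis and charges are IAO charges.

How long are C1-O9 and S5-C2 near the start of the stretch in which the bonds change? 2% into the stretch of the path in which the bonds change, the electronic energy at B3LYP-D3(BJ)/def2-SVP in the gas phase stands at 5.2 kcal/mol above the complex of the two partners; C1-O9 is 2.31 Å long (bond order 0.06), S5-C2 is 3.07 Å long (0.06).

Where does the transition state lie? The transition state comes at 35% of the stretch of the path in which the bonds change.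

How high is that saddle point? The climb comes out as a barrier in electronic energy above the complex of the two partners at B3LYP-D3(BJ)/def2-SVP in the gas phase that comes to 11.0 kcal/mol. Beside it stands a barrier in electronic energy above the complex of the two partners at ωB97M-V/def2-TZVP//B3LYP-D3(BJ)/def2-SVP in the gas phase that comes to 12.4 kcal/mol.

How far have the bond changes come at the transition state? Judged by how far the bond changes have come at the transition state, 30% on average (under 40% early, over 60% late), the transition state is early; the per cent of the stretch says where it lies on the way, which is another measure. Along the path the bonds change in one stage.

What do C1-O9 and S5-C2 look like once the path has passed the saddle point? 50% into the stretch of the path in which the bonds change, the electronic energy at B3LYP-D3(BJ)/def2-SVP in the gas phase stands at 6.9 kcal/mol above the complex of the two partners; C1-O9 is 1.64 Å long (bond order 0.65), S5-C2 is 2.70 Å long (0.42).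

At 50% of that stretch the path is not yet at its end: the energy there lies 33.6 kcal/mol above the minimum at the product end of the path. The step comes out with a reaction energy in electronic energy between the minima at the two ends of the path at B3LYP-D3(BJ)/def2-SVP in the gas phase that comes to -26.7 kcal/mol. With the geometries unchanged, a better level, ωB97M-V/def2-TZVP, gives this step a reaction energy of -36.9 kcal/mol.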